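Let us start with what the forecaster could see and what was hidden from it. It had the two drawn molecules, the list of bonds that change, the level and the medium; it had no number from the calculation. On the board we write the whole step: `C[C:10](=[O:8])[CH:2]=[C:5]=[O:6].CO[C:1]#[C:7]C>>CO[c:1]1[o:8][c:10](C)[cH:2][c:5](=[O:6])[c:7]1C`. To fix the names, partner A is `C[C:10](=[O:8])[CH:2]=[C:5]=[O:6]`, which bears C2, C5, O6, O8 and C10, and partner B is `C[C:7]#[C:1]OC`, which bears C1 and C7. Reading the drawing, O8-C1 forms and C5-C7 forms, and with these two new bonds a six-membered ring closes in the product `COc1oc(C)cc(=O)c1C`. No bond breaks.

Now the reasoning toward the guesses. The forecaster reasoned that the central carbon of the ketene, C5, would be the place for a nucleophile to attack. It thought that the methoxy group should push electron density toward C7, and that C1 would be left ready to accept O8. To the forecaster the two partners should therefore pair up end to end, and it expected the carbon-carbon bond to be made before the carbon-oxygen bond. The forecaster judged both partners to be very reactive, so it expected an easy climb from the complex. It pictured C5-C7 as a forming bond that would still be long, and it pictured O8-C1 as a contact that would be much longer still. The forecaster concluded that the saddle point should lie early on the path, since both distances would be far from their values in the product.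

We turn to the optimised saddle point, and we take the carbon-carbon contact as our starting question. The geometry has a C5-C7 distance of 2.03 Å at the transition state, against a C5-C7 distance of 1.47 Å at the product end of the path. The blind forecast of 2.15 Å for C5-C7 at the transition state is 0.12 Å longer than the calculated value and counts as a hit. Then the oxygen end of the ring, where we find an O8-C1 distance of 2.70 Å, to be set beside an O8-C1 distance of 1.35 Å at the product end of the path. For this contact, the blind forecast of 2.90 Å for O8-C1 at the transition state is 0.20 Å longer than the calculated value.

Distances are one measure; how far the electrons have moved is another. A word on definitions: bond orders are Wiberg bond orders in the IAO basis and charges are IAO charges, at B3LYP-D3(BJ)/def2-SVP. By that measure C5-C7 has made 32% of its change in bond order at the transition state, and O8-C1 has made 2% of its change in bond order. For the pair, the two forming bonds have made 17% of their change in bond order on average. On where the saddle point sits along the path, the blind forecast that the transition state would be early holds: this is an early transition state.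

We also want to know how the path looks as a whole and where the charge goes. Following it from the saddle point in both directions, the path runs in two stages through a single transition state, with no minimum between them. As for charge between the molecules, partner B has given up 0.32 e of charge at the transition state. The frontier orbitals of the separate partners can be set next to this: the gap from the HOMO of partner A to the LUMO of partner B at B3LYP-D3(BJ)/def2-SVP, 8.5 eV, is larger than the gap from the HOMO of partner B to the LUMO of partner A at B3LYP-D3(BJ)/def2-SVP, 4.5 eV.

What remains is the height of the climb. Our convention: unless something else is named, an energy here is an electronic energy at ωB97M-V/def2-TZVP on geometries from B3LYP-D3(BJ)/def2-SVP in the gas phase, and a barrier is counted from the complex of the two partners. The medium comes up as a side question, and going from the gas phase to the SMD (solvation model based on density) continuum model of acetonitrile at B3LYP-D3(BJ)/def2-SVP, in electronic energy, raises the barrier, counted from the complex of the two partners, by 1.2 kcal/mol. At the far end of the path the ring closure shows a reaction energy in electronic energy between the minima at the two ends of the path at ωB97M-V/def2-TZVP//B3LYP-D3(BJ)/def2-SVP in the gas phase that comes to -64.5 kcal/mol. For the climb itself the calculation gives a barrier of 14.8 kcal/mol in electronic energy above the complex of the two partners at ωB97M-V/def2-TZVP//B3LYP-D3(BJ)/def2-SVP in the gas phase. Set against that number, the blind forecast of 12.0 kcal/mol for the barrier in electronic energy above the complex of the two partners at ωB97M-V/def2-TZVP//B3LYP-D3(BJ)/def2-SVP in the gas phase lies 2.8 kcal/mol under the calculated value.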